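`[CH:3]#[N+:4][S-:1].C1CC[C:5](=[O:2])C1`

One hydrogen sits on C3, and two ring methylene groups flank the carbonyl carbon C5 of cyclopentanone, in the step drawn as `[CH:3]#[N+:4][S-:1].C1CC[C:5](=[O:2])C1>>C1CC[C:5]2(C1)[CH:3]=[N:4][S:1][O:2]2`. The step drawn here, read from left to right, is a 1,3-dipolar cycloaddition of a nitrile sulfide to a carbonyl group. This way round is one of two ways in which these two partners could add; calculation alone does not settle which way such partners take in an experiment. In the nitrile sulfide `[CH:3]#[N+:4][S-:1]`, C3 is triply bonded to N4, which bears a formal positive charge, and N4 is singly bonded to S1, which bears a formal negative charge. In the ketone `[O:2]=[C:5]1CCCC1`, C5 is doubly bonded to O2. Two bonds form, C3-C5 and S1-O2. C3-N4 drops to a double bond, and C5-O2 drops to a single bond. The formal charges on N4 and S1 are gone in `[CH:3]1=[N:4][S:1][O:2][C:5]12CCCC2`, where C3, N4, S1, O2 and C5 make up a five-membered ring and C5 also belongs to the carbocycle as a spiro centre. Every structure stays as optimised in the gas phase; a solvent model changes the energy alone; every barrier here is an electronic energy at B3LYP-D3(BJ)/def2-SVP; the zero of every barrier is the separated molecules. The barrier of this step is 18.8 kcal/mol in the gas phase, 22.5 kcal/mol in a conductor-like polarizable continuum model of acetonitrile; that makes a shift of +3.7 kcal/mol. Taking the 49 counted steps of the class together, the shift of the barrier has +3.8 kcal/mol as its median and +2.1 kcal/mol to +5.4 kcal/mol as the span of eight in ten; this step is not one of the counted; it lies within that span; most steps with a note of their own were left out of such counts, and so was this one. When a further step of the class is taken up, the estimate of the barrier in the conductor-like model of acetonitrile is the value in the gas phase plus 3.8 kcal/mol, in most cases within 1.7 kcal/mol, the span's greatest distance from the median; what the margin covers is the shift's spread among the counted steps, not a model's error. Carried out on this step, the rule gives 18.8 kcal/mol plus 3.8 kcal/mol, that is 22.6 kcal/mol, and the calculation in the conductor-like model of acetonitrile has 22.5 kcal/mol, so that 0.1 kcal/mol lies between the two, inside the margin; with nothing added the gap would be 3.7 kcal/mol.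

How often such an estimate holds was counted on some computed cases of the class; for further cases it may hold less often.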